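In `[CH:7]#[N+:2][S-:5].CO[C:6]1=[CH:3]CCC1=O>>CO[C@:6]12C(=O)CC[C@H:3]1[S:5][N:2]=[CH:7]2` the bonds to make are C7-C6 and S5-C3. As drawn, from left to right, this step is a 1,3-dipolar cycloaddition of a nitrile sulfide to an alkene. No pair of atoms comes apart in the drawing, and two multiple bonds give way. C6-C3 drops to a single bond. C7-N2, drawn as a triple bond on the left, stands as a double bond on the right. The nitrile sulfide is a chain of three heavy atoms: C7 carries one hydrogen and is joined to N2, which bears a formal positive charge, and N2 is joined to S5, which bears a formal negative charge. The alkene is a five-membered ring ketone with its double bond between C6 and C3. C6 carries a methoxy group and is bonded to the carbonyl carbon, while C3 carries one hydrogen and is bonded to a ring methylene. The product has two five-membered rings sharing the C6-C3 bond. The new ring runs C6, C7, N2, S5, C3, and N2 and S5 are drawn in it with no formal charges. C6 and C3 are both drawn as stereocentres. The energies are electronic, in the gas phase; reaction energies are differences between the separate, relaxed molecules of the two sides; one set of geometries, optimised at B3LYP-D3(BJ)/def2-SVP, serves both levels. At B3LYP-D3(BJ)/def2-SVP this step's reaction energy is -35.9 kcal/mol; at B3LYP-D3(BJ)/def2-TZVP it is -33.4 kcal/mol: the reaction energy shifts by +2.5 kcal/mol. Over 792 counted steps of this class, the same change of level shifts the reaction energy by +3.6 kcal/mol in the median, by +2.7 kcal/mol to +4.7 kcal/mol in eight of ten; this step is among those counted and lies under that span. As to a further step of the class, the class's rule gives that step's reaction energy at B3LYP-D3(BJ)/def2-TZVP as the one at B3LYP-D3(BJ)/def2-SVP plus 3.6 kcal/mol, with a margin of 1.1 kcal/mol (how far that span reaches from its median); that margin is on the change of level alone. For this step the rule yields -35.9 kcal/mol plus 3.6 kcal/mol, that is -32.3 kcal/mol, against -33.4 kcal/mol at B3LYP-D3(BJ)/def2-TZVP; the two values lie 1.1 kcal/mol apart, inside the margin; since the margin is the span's longer side, a step beyond the end nearer the median can still lie inside it. With the geometries unchanged, a better level, ωB97M-V/def2-TZVP, gives this step a reaction energy of -43.7 kcal/mol.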